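The bonds to be made and broken can be read off the labels of the reaction as drawn: `c1cc2c(Cc3c([CH:9]=[O:11])c4c([nH]3)cccc4)c[nH]c2cc1.C1COC[CH:4]=[C:1]1[N:7]1[C@H]([C:10]([OH:2])=O)CCC1>>c12[nH]c(Cc3c4ccccc4[nH]c3)c([C@@H:9]([OH:11])[C@@H:4]3/[C:1](CCOC3)=[N+:7]3\[C@H]([C:10](=O)[O-:2])CCC3)c2cccc1`. C9-C4 forms between the aldehyde carbon of the substrate and a ring carbon of the pyranone proline enamine; O11-H2 forms, and H2-O2 breaks. H2 sits on O2 in the reactant and on O11 in the product. In the drawing, C1-C4 becomes a single bond, N7-C1 becomes double, and O11-C9 drops to a single bond. What happens here is an addition of a proline enamine to an aldehyde.

How high is the barrier of this step? How much does that number depend on the kind of energy, and how much on the zero from which it is counted?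

For the energies below, counting starts at the separated molecules, with gas-phase electronic energy, save where noted. The structures and energies were computed with the neural network potential OrbMol v2. For this step the computation returns a barrier of 9.1 kcal/mol, in electronic energy, above the separate molecules. The barrier comes from one initial conformer.

What becomes of this number in free energy? The treatment of low modes after Grimme places the entropy of each vibration between that of a harmonic oscillator and that of a free rotor, the softer vibrations closer to the rotor, while zero-point energy and enthalpy stay harmonic. Free energy (Grimme's treatment of low modes, 298 K, 1 atm) in place of electronic energy raises the barrier measured from the separated molecules by 16.2 kcal/mol. The figure in free energy is a barrier of 25.3 kcal/mol, in free energy, above the separated molecules.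

From where is the barrier counted? The separate molecules are one zero, and a second zero stands beside it. The second zero yields a barrier of 24.3 kcal/mol, in electronic energy, above the two partners' complex. The electronic barrier is 15.2 kcal/mol higher from the complex of both partners than from the separate molecules. In free energy it yields a barrier of 24.9 kcal/mol, in free energy, above the complex of the two partners.

What does the product look like? It carries formal charges of opposite sign, positive on N7 and negative on O2, and O11 holds the former H2 as a hydroxyl group. The step has a 4.0 kcal/mol reaction energy, in electronic energy, from one end of the path to the other (the zero here is the complex, not the separated molecules). The potential was built to copy ωB97M-V in def2-TZVPD. The energy of the saddle point was lowered by three tenths of a kcal/mol, to match DFT on steps of this kind. Electronic energies hold no zero-point energy, while a hydrogen moves in this step.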